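`C[Si:1](C)(C)[N:9](C1CC1)[CH:5]=[O:7]>>C[Si:1](C)(C)[O:7]/[CH:5]=[N:9]/C1CC1`

`C[Si:1](C)(C)[N:9](c1ccc(C#N)cc1)[CH:5]=[O:7]>>C[Si:1](C)(C)[O:7]/[CH:5]=[N:9]/c1ccc(C#N)cc1`

One class holds both reactions shown: taken from left to right as drawn, either one is a 1,3-shift of a silyl group from nitrogen to oxygen.

Same in both, so noting it once: the reacting atoms are Si1, N9, C5 and O7, and Si1 belongs to a trimethylsilyl group on each side. Left-hand side of each reaction: a silylated formamide. N9 is bonded to Si1, to the formyl carbon C5 and to one further group, and C5 carries a hydrogen and a double bond to O7. Right-hand side: an open chain running from Si1 through O7 and C5 to N9, with C5 still carrying its hydrogen.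

What changes between the two sides is the same for both members. Si1-O7 is the new bond, and Si1-N9 is lost. N9-C5 rises to a double bond, and C5-O7 drops to a single bond.

The one group changed is the group on N9: cyclopropyl in the cyclopropyl member, 4-cyanophenyl in the 4-cyanophenyl member. On both sides of both reactions that group stands directly on N9, an atom whose bonds change. Cyclopropyl is a three-membered carbon ring. 4-Cyanophenyl is a benzene ring with a cyano group on the carbon opposite the point of attachment. That puts the cyano carbon five bonds from N9 on either side.

The structures of reactants and products were optimised once, at B3LYP-D3(BJ)/def2-SVP, and both levels use them; lower means more negative or less positive, and a lower member is named only where the two differ by more than 1.0 kcal/mol; the four reaction energies are electronic energies, computed for the gas phase; either member's reaction energy is a difference between the reactant and the product, each at its lowest located minimum: right-hand side less left-hand side.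

At B3LYP-D3(BJ)/def2-SVP the reaction energy of the cyclopropyl member is 2.5 kcal/mol and that of the 4-cyanophenyl member 0.9 kcal/mol; the two differ by 1.6 kcal/mol, with the 4-cyanophenyl member the lower.

The reaction energies at B3LYP-D3(BJ)/def2-TZVP are 1.0 kcal/mol (the cyclopropyl member) and -0.6 kcal/mol (the 4-cyanophenyl member), so that the 4-cyanophenyl member lies 1.6 kcal/mol lower.

Run the 4-cyanophenyl member's reaction forwards and the cyclopropyl member's backwards, on paper: the energy of that exchange is the 4-cyanophenyl member's reaction energy less the cyclopropyl member's.

The shifts from B3LYP-D3(BJ)/def2-SVP to B3LYP-D3(BJ)/def2-TZVP are -1.5 kcal/mol (the cyclopropyl member) and -1.5 kcal/mol (the 4-cyanophenyl member): the difference stays at -1.6 kcal/mol, the same to the tenth.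

The count for this class covers 244 pairs built from 171 reactions: by size, reaction energies shift by 1.7 kcal/mol in the median and differences change by 0.2 kcal/mol; eight in ten differences change by no more than 0.6 kcal/mol; a lower member is named at B3LYP-D3(BJ)/def2-SVP in 119 pairs; at B3LYP-D3(BJ)/def2-TZVP that member stays lower in 104, gives way in none, and the call is too close in 15; this pair is part of that count.

Looking ahead to the next pair of this class, carry the difference at B3LYP-D3(BJ)/def2-SVP over unchanged; eight times out of ten the difference at B3LYP-D3(BJ)/def2-TZVP lies within 0.6 kcal/mol of that; of the 119 ranked pairs the ranking survives in 104; one reaction energy alone shifts by 1.7 kcal/mol in the median, at least double the 0.2 kcal/mol of a difference; the counts compare one setting with the other and give no verdict on either level.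

The rule holds exactly here: the difference is the same to the tenth at both settings; the 4-cyanophenyl member stays the lower member, at B3LYP-D3(BJ)/def2-SVP and at B3LYP-D3(BJ)/def2-TZVP.

How often such an estimate holds was counted on some computed cases of the class; for further cases it may hold less often.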